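`F[C:4]F.CC[C:2](C(=O)OC)=[CH2:1]`

Two fluorine atoms sit on C4 of `F[C:4]F`, while C2 of `CC[C:2](C(=O)OC)=[CH2:1]` bears an ethyl group and a methyl ester group, with the carbonyl carbon of the ester attached directly to C2. The other alkene carbon, C1, is a methylene end with two hydrogens. The step as drawn is `F[C:4]F.CC[C:2](C(=O)OC)=[CH2:1]>>CC[C@:2]1(C(=O)OC)[C:4](F)(F)[CH2:1]1`. The step drawn here, read from left to right, is an addition of a singlet carbene to an alkene (cyclopropanation). The left side holds two separate molecules: the carbene, in which C4 is two-coordinate and carries no formal charge, and the alkene, in which a double bond joins C1 and C2. The right side holds one molecule, which contains a three-membered ring. The atoms of that ring are C1, C2 and C4. Two bonds are new on the product side: C4-C1 forms at the methylene end, and C4-C2 forms at the substituted end. Both new bonds run from the one carbon C4, which is bonded to neither alkene carbon on the left. C1-C2 drops to a single bond. C2 has no stereochemistry in the alkene; in the product it is a stereocentre, drawn as one of its two mirror-image forms. Energies, geometries and harmonic frequencies alike come from B3LYP-D3(BJ)/def2-SVP, gas phase; both reaction energies are taken between the separate, relaxed molecules of the two sides, the reactant side's energy being taken off the product side's; throughout this class two molecules become one; 298.15 K, every species an ideal gas at 1 atm. This step's reaction energy is -54.9 kcal/mol in electronic energy and -38.3 kcal/mol in free energy: a correction of +16.6 kcal/mol. +13.8 kcal/mol is the entropy term by itself: two freely moving molecules have become one, which trades translation and rotation for vibration; beside the entropy term stands +2.8 kcal/mol of zero-point energy and thermal enthalpy. Taking every class together, over 22,021 computed steps in which two molecules become one, none larger than 28 non-hydrogen atoms, +18.1 kcal/mol is the median correction, and from +16.1 kcal/mol to +19.7 kcal/mol lie four in five; where no class is known, add 18.1 kcal/mol to the electronic reaction energy and keep a margin of 2.0 kcal/mol. That margin comes from the classes counted, most of them cycloadditions, and does not hold for every class: many steps that join two molecules add only about 15 kcal/mol. In this one class 134 steps are counted: median correction +16.7 kcal/mol, four fifths of them between +16.1 kcal/mol and +17.2 kcal/mol; this step lies inside that range. The finer rule puts the reaction energy in free energy of a further step of the class at its electronic reaction energy plus 16.7 kcal/mol, margin 0.6 kcal/mol, as far as that range reaches from the median; the margins told here describe the correction's spread, not the reaction energy's accuracy. This step by the coarser rule: -36.8 kcal/mol, against -38.3 kcal/mol from the calculation, a gap of 1.5 kcal/mol, inside that rule's margin of 2.0 kcal/mol. By the class's median, -54.9 kcal/mol plus 16.7 kcal/mol, the estimate for this step is -38.2 kcal/mol: a gap of 0.1 kcal/mol to the computed -38.3 kcal/mol, inside the class's margin of 0.6 kcal/mol; on this step the class's rule is the closer of the two.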